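Reading the groups off `CC(C)(C)[N+:9](=[CH2:1])[O-:8].Cl[C:4]#[CH:6]>>CC(C)(C)[N:9]1[CH2:1][C:4](Cl)=[CH:6][O:8]1`: N9 carries a tert-butyl group, a quaternary carbon with three methyl groups on it. C1 is a bare methylene end, with two hydrogens and N9 as its only neighbours. O8 is terminal and bears the formal negative charge, while N9 bears the formal positive charge. On the other partner, C4 carries a chlorine and C6 a single hydrogen, so the two alkyne ends differ.

The step drawn here, read from left to right, is a 1,3-dipolar cycloaddition of a nitrone to an alkyne.

The three nitrone atoms that react form a chain with N9 in the middle: C1 is double-bonded to N9, and N9 is singly bonded to O8. The alkyne supplies C4 and C6, joined by a triple bond. In the pairing as drawn, the chlorine-bearing carbon C4 meets the methylene end C1, and the hydrogen-bearing carbon C6 meets the oxygen O8. Two bonds form: C1-C4 and O8-C6. C1-N9 drops to a single bond, and C4-C6 drops to a double bond. N9-O8 is drawn single on both sides of the arrow. What is new in `CC(C)(C)[N:9]1[CH2:1][C:4](Cl)=[CH:6][O:8]1` is a five-membered ring of N9, C1, C4, C6 and O8, with formal charges gone from N9 and O8 and one double bond in the ring, at C4-C6; C4 keeps its chlorine, C6 its hydrogen, and N9 its tert-butyl group.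

Electronic energies in the gas phase, barriers from the separated molecules; both levels on geometries from B3LYP-D3(BJ)/def2-SVP. At B3LYP-D3(BJ)/def2-SVP this step's barrier is 8.2 kcal/mol, at B3LYP-D3(BJ)/def2-TZVP 12.2 kcal/mol: a move by +4.0 kcal/mol. Its class, 194 steps computed alike, has a median of +4.6 kcal/mol for that change, with eight of ten from +3.8 kcal/mol to +5.4 kcal/mol: this step lies inside that span. Add the class's median to a barrier at B3LYP-D3(BJ)/def2-SVP: in eight of ten or more of these steps the sum lay within 0.8 kcal/mol of the barrier at B3LYP-D3(BJ)/def2-TZVP; on a next step of the class allow for as much. Tried on this step: 12.8 kcal/mol expected, 12.2 kcal/mol found at B3LYP-D3(BJ)/def2-TZVP: off by 0.6 kcal/mol, inside the allowance.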